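On seeing `Fc1c(F)c(F)c([N:1]=[N+:2]=[N-:8])c(F)c1F.C[C:6](C(=O)C(F)(F)F)=[CH2:5]>>C[C@@:6]1(C(=O)C(F)(F)F)[N:8]=[N:2][N:1](c2c(F)c(F)c(F)c(F)c2F)[CH2:5]1`, the forecaster thought that the fluorinated aryl ring would pull electron density from the azide and that the trifluoromethyl ketone would leave the alkene short of electrons as well. As drawn, from left to right, this step is a 1,3-dipolar cycloaddition of an azide to an alkene. Partner A is `[N-:8]=[N+:2]=[N:1]c1c(F)c(F)c(F)c(F)c1F`, which bears N1, N2 and N8, and partner B is `[CH2:5]=[C:6](C)C(=O)C(F)(F)F`, which bears C5 and C6.

The drawn structures fix the atoms that matter. N1 carries the pentafluorophenyl ring, N2 stands in the middle of the azide, and N8 is its terminal nitrogen. C5 is the methylene end of the double bond, while C6 carries the methyl group and the trifluoromethyl ketone. Two bonds form, N1-C5 and N8-C6, and C5-C6 drops to a single bond, as does N1-N2. The product ring holds five atoms: N1, N2, N8, C6 and C5.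

The forecaster reasoned that neither normal nor inverse electron demand would dominate. It reasoned that the orbital interaction would be weakened on both sides. The forecaster concluded that the barrier should climb for this reason. The polarisable terminal nitrogen of the azide should temper that climb somewhat. The forecaster expected N1-C5 to be the shorter of the forming bonds because it would reach the open methylene end. N8-C6 should be the longer one because C6 would become a quaternary carbon with methyl and acyl neighbours, and because the ketone should stabilise the charge developing there. The transition state should be central. The forecaster pictured real bonding at both ends and a ring still unclosed.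

The calculation begins with the frontier orbitals of the separate molecules: the gap from the HOMO of partner B to the LUMO of partner A at B3LYP-D3(BJ)/def2-SVP, 6.1 eV, is larger than the gap from the HOMO of partner A to the LUMO of partner B at B3LYP-D3(BJ)/def2-SVP, 4.5 eV. At this level the gaps favour normal electron demand, with the azide as donor, whereas the forecaster had expected neither kind to dominate. Along the reaction coordinate, the path runs in one stage, and the saddle point on that path has a single imaginary frequency of 385i cm-1. For the energies, here the level is ωB97M-V/def2-TZVP//B3LYP-D3(BJ)/def2-SVP in the gas phase, energies are told in free energy (harmonic, 1 atm) and a barrier is measured from the complex of the two partners, save where something else is named. How high is the saddle point? The barrier in free energy (harmonic, 1 atm) above the complex of the two partners in the gas phase, always with the saddle point and the minima on both sides as optimised at B3LYP-D3(BJ)/def2-SVP, comes to 19.8 kcal/mol at B3LYP-D3(BJ)/def2-SVP, 20.2 kcal/mol at B3LYP/6-31G(d), 21.9 kcal/mol at B3LYP-D3(BJ)/def2-TZVP, 25.5 kcal/mol at ωB97X-D/def2-TZVP and 23.5 kcal/mol at ωB97M-V/def2-TZVP. The blind forecast of 27.0 kcal/mol for the barrier in free energy (harmonic, 1 atm) above the complex of the two partners at ωB97M-V/def2-TZVP//B3LYP-D3(BJ)/def2-SVP in the gas phase was 3.5 kcal/mol too high. The path ends at the closed ring, with a reaction energy that comes to -14.4 kcal/mol between the minima at the two ends of the path, in free energy (harmonic, 1 atm) at ωB97M-V/def2-TZVP//B3LYP-D3(BJ)/def2-SVP in the gas phase.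

Back at the saddle point, the geometry speaks to the lengths. The optimised structure has N1-C5 measuring 2.02 Å at the transition state. The forecast of 2.12 Å for N1-C5 was 0.10 Å too long, which counts as a hit. The bond to the carbon bearing the ketone appears as N8-C6 measuring 2.24 Å. The forecast of 2.32 Å for N8-C6 was 0.08 Å too long, which counts as a hit. In the closed ring the computed structure has N1-C5 measuring 1.47 Å at the product end of the path and N8-C6 measuring 1.51 Å. The motion across the saddle point involves both new bonds: of the stretching of the two forming bonds in the imaginary mode, N1-C5 makes up 52%, and of the stretching of the two forming bonds in the imaginary mode, N8-C6 makes up 48%.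

Electronic structure comes next, and the charges are IAO charges and the bond orders are of Wiberg's kind, in the IAO basis, at B3LYP-D3(BJ)/def2-SVP. The new bonds stand with N1-C5 with a bond order of 0.40 at the transition state and N8-C6 with a bond order of 0.30. Within the azide and the alkene, the same structure has N1-N2 with a bond order of 1.35, C5-C6 with a bond order of 1.43 and N8-N2 with a bond order of 2.15. The aryl-bearing nitrogen shows -0.24 e on N1 at the reactant end of the path and -0.15 e on N1 at the transition state. The methylene carbon shows -0.25 e on C5 at the reactant end of the path and -0.21 e on C5 at the transition state.

How far have the new bonds come at the saddle point? N1-C5 has made 42% of its change in bond order, and N8-C6 has made 32% of its change in bond order. On average the two forming bonds stand at 37% of their change in bond order, and the calculation assigns a synchronicity of 0.86 at the transition state. The blind forecast that the transition state would be central does not hold: the transition state is early.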